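How high is the barrier when a tertiary amide turns about its carbon-nitrogen bond? The drawings to read are `C1C[C@H]([CH2:6][N:2]([CH2:7]c2cc3c([nH]c2=O)ccc(c3)C)[C:5](=[O:4])[c:1]2[cH:3]cc(Cl)cc2)OC1`, compound P, and `C[CH2:9][N:13]([C:12](=[O:11])[C@H:10]1O[C@H]([C@H](O)[C@@H]1O)n1c2ncnc(c2nc1)N)[CH2:8]C`, compound Q. Each shows a turn around the bond from carbon to nitrogen in a tertiary amide. At the moving part the drawings read alike: C5 carries the carbonyl oxygen O4 and is bonded to N2, C12 carries the carbonyl oxygen O11 and is bonded to N13, and each nitrogen bears two methylene carbons and no hydrogen. The surroundings differ. C5 is bonded to C1 of a benzene ring, while C12 is bonded to C10, a saturated carbon of a five-membered sugar ring, next to the ring oxygen. N2 holds two unlike arms: C6 leads to a five-membered ring containing one oxygen, and C7 leads to a fused pair of six-membered rings. N13 holds two ethyl groups, which begin at C8 and C9. Both geometries and energies rest on a neural network potential named OrbMol v2. The first drawing is taken up first, beginning with the groups on the nitrogen. The side of O4 of compound P is held by C6 in the starting form and by C7 in the final form. The torsion angle O4-C5-N2-C7 of compound P moves from about 165° through 57° at the top of the barrier to about -10°. In the starting form C5-N2 of compound P is 1.37 Å, at the top of the barrier 1.44 Å, in the final form 1.37 Å. The angle sum at N2 of compound P is 359° in the starting form, about 340° at the top of the barrier and 359° in the final form. A turn about C5-C1 of compound P comes with the motion. In the starting form the tilt about C5-C1, counted from flat, of compound P is about 50°, at the top of the barrier about 5°, in the final form about 60°. Numbers mean gas-phase electronic energy, counted from the starting minimum. The path crosses a 15.0 kcal/mol barrier for compound P. A single starting conformer stands behind each barrier. The end of compound P lies 1.7 kcal/mol above the start, which leaves a return barrier of compound P of 13.3 kcal/mol. The potential mimics ωB97M-V/def2-TZVPD. The second drawing follows in the same order. C8 and C9 of compound Q trade places: C8 is on the side of O11 in the starting form, C9 in the final form. C12-N13 of compound Q is 1.35 Å in the starting form, 1.42 Å at the top of the barrier and 1.35 Å in the final form. C8-N13 of compound Q turns as well on the way, and C12-C10 of compound Q turns as well on the way. This second path passes over a barrier of 21.0 kcal/mol for compound Q. Each molecule has a single computed saddle point here, and others may exist. The second minimum of compound Q sits 3.5 kcal/mol above the first. From compound P to compound Q the barrier goes up by 6.0 kcal/mol. Away from the carbonyl group, compound P carries a chlorine on its benzene ring and a lactam in its fused rings, while compound Q carries a fused pair of nitrogen rings with an amino group on its sugar ring. These molecules differ in more than the groups beside the axis.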